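The forecaster had the two drawn structures, the list of bonds that change, and the level and medium of the calculation to come. It had no energy, no distance and no bond order. What stood before it was the reactant `C1OC[C:1]1=[N:7][OH:4]` and the product `C1OC[C+:1]1[NH:7][O-:4]`.

What do the drawings themselves say? H4 sits on O4 in the reactant and on N7 in the product. O4 and N7 are bonded to each other, so the hydrogen moves between two neighbouring atoms. O4-H4 breaks and N7-H4 forms. In the product C1 is drawn with a positive formal charge and O4 with a negative one. C1 belongs to a four-membered ring that holds an ether oxygen, and that ring is drawn the same on both sides.

How high should the barrier be? The forecaster reasoned that the four-membered ring would be a spectator. It pictured a saddle point in which H4 would bridge the bond from O4 to N7, closing a very small ring of those atoms. The forecaster argued that the lone pair on N7 would be poorly oriented to accept the hydrogen and that the geometry around the nitrogen-oxygen bond would have to bend strongly. The barrier was therefore expected to be very high for a transfer of a hydrogen.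

Where should the saddle point lie? The forecaster thought that the product would be the less stable end, which should push the saddle point somewhat toward the product. It reasoned nevertheless that the two partial bonds to H4 would be almost equal in a transfer of this kind. Both were expected to be stretched against their resting values, with H4 a little closer to O4 than to N7. The position guessed was central.

Now the calculation, beginning with geometry. In the optimised reactant the hydroxyl group shows an O4-H4 distance of 0.97 Å at the reactant end of the path. At the saddle point the same bond has an O4-H4 distance of 1.30 Å at the transition state. The forecast of 1.22 Å for O4-H4 came out 0.08 Å too short, which counts as a hit.

The other bond to H4 comes next. The calculation finds an N7-H4 distance of 1.12 Å, to be set beside an N7-H4 distance of 1.04 Å at the product end of the path. On this distance, the blind forecast of 1.27 Å for N7-H4 at the transition state came out 0.15 Å too long, which counts as a hit. The guess that H4 would be a little closer to O4 than to N7 does not hold, however: at the saddle point it is closer to N7.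

What kind of motion carries the molecule over the top? The saddle point has a single imaginary frequency of 1903i cm-1. Within that mode, O4-H4 makes up 75% of the stretching of the two forming and breaking bonds in the imaginary mode, and N7-H4 makes up 25% of the stretching of the two forming and breaking bonds in the imaginary mode.

What does the climb cost? A convention is needed here: the level is ωB97M-V/def2-TZVP//B3LYP-D3(BJ)/def2-SVP in the gas phase and the energies are given in electronic energy, unless something else is named; a barrier is counted from the minimum at the reactant end of the path. The computed path gives a barrier of 59.2 kcal/mol in electronic energy above the minimum at the reactant end of the path at ωB97M-V/def2-TZVP//B3LYP-D3(BJ)/def2-SVP in the gas phase. As to the height, the blind forecast of 62.0 kcal/mol for the barrier in electronic energy above the minimum at the reactant end of the path at ωB97M-V/def2-TZVP//B3LYP-D3(BJ)/def2-SVP in the gas phase came out 2.8 kcal/mol too high. The product minimum lies at a reaction energy of 16.6 kcal/mol in electronic energy between the minima at the two ends of the path at ωB97M-V/def2-TZVP//B3LYP-D3(BJ)/def2-SVP in the gas phase.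

How far have the bonds come at the top? For what follows, charges are IAO charges and bond orders are Wiberg bond orders in the IAO basis, at B3LYP-D3(BJ)/def2-SVP. The hydrogen is bound with an N7-H4 bond order of 0.55 at the transition state and an O4-H4 bond order of 0.27. Measured against the two ends of the path, N7-H4 has covered 65% of the way to its product bond order, and O4-H4 has covered 75% of the way to its product bond order. The bond from N7 to the ring carbon shows an N7-C1 bond order of 1.71. Along the path the bonds change in one stage. The two forming and breaking bonds have made 70% of their change in bond order on average at the transition state. The blind forecast that the transition state would be central does not hold: the transition state is late.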